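Start with the drawing and with what sits at its reacting atoms, `O=[S@@:5](c1ccccc1Cl)[O:9][CH2:7][C:4]#[CH:8]>>O=[S@:5](c1ccccc1Cl)([CH:8]=[C:4]=[CH2:7])=[O:9]`: on the left, S5 carries a doubly bonded oxygen, a benzene ring with a chlorine on the carbon next to the point of attachment, and O9, and O9 carries the methylene carbon C7, which is bonded to C4 of a carbon-carbon triple bond whose far end, C8, bears one hydrogen. The step drawn here, read from left to right, is a [2,3] rearrangement of a propargyl sulfinate to an allenyl sulfone. What do you find on the right? S5 has two doubly bonded oxygens, one of them O9, and it carries C8 of an allene, with one hydrogen on C8 and a methylene end at C7. Which bonds change? C8-S5 forms and C7-O9 breaks. C4-C7 rises to a double bond, O9-S5 rises to a double bond, and C8-C4 is drawn triple on the left and double on the right. What shape do the reacting atoms take at the saddle point? There, S5, O9, C7, C4 and C8 form a ring of five atoms. Barriers are heights above the reactant at its lowest located minimum; the structures are the gas-phase ones throughout, and a solvent model is laid on them in single-point calculations; one level serves throughout, B3LYP-D3(BJ)/def2-SVP, and the energies are electronic. This step's barrier is 33.4 kcal/mol in the gas phase and 32.0 kcal/mol in a conductor-like polarizable continuum model of acetonitrile, a shift of -1.4 kcal/mol with the change of medium. In the class as counted, 79 steps, the shifts centre on a median of -1.9 kcal/mol, with eight of ten inside -3.1 kcal/mol to -1.3 kcal/mol; this step is one of the counted; it lies within that span. When a further step of the class is taken up, to get the barrier in the conductor-like model of acetonitrile, take 1.9 kcal/mol off the one in the gas phase; the margin that goes with the estimate is 1.2 kcal/mol, the span's greatest distance from the median; no error of a continuum model is in that margin, only the spread of the shift; at 1.2 kcal/mol the margin is over half of the median's 1.9 kcal/mol: the rule says which way the barrier shifts rather than how far. Taking this step as the case, 33.4 kcal/mol less 1.9 kcal/mol is 31.5 kcal/mol; the barrier computed in the conductor-like model of acetonitrile is 32.0 kcal/mol; the gap, 0.5 kcal/mol, lies inside the margin; with nothing taken off the gap would be 1.4 kcal/mol. The def2-SVP basis is too small for the bonds of oxidised sulfur. B3LYP-D3(BJ)/def2-SVP puts this step's gas-phase barrier too high: on the same geometries ωB97M-V/def2-TZVP gives 28.3 kcal/mol.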